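Look at what sits around the reacting carbons in the reactant `C/[C:2](O)=[C:7](/O)[CH:3](C)[C:5](N)=O`. C2 carries a methyl group and a hydroxyl group and is drawn with a double bond to C7. C7 has a hydroxyl group of its own and a single bond to C3. C3 holds a hydrogen, a methyl group and C5, the carbonyl carbon of a primary amide group. In the product `C[C:2](O)([C:5](N)=O)/[C:7](O)=[CH:3]\C` the amide carbon stands on C2, next to the methyl and hydroxyl groups there, and the double bond is drawn between C7 and C3.

Setting the two drawings side by side gives the list of changes. C3-C5 breaks. C5-C2 forms. C7-C2 drops to a single bond, and C3-C7 rises to a double bond. The reacting atoms C2, C7, C3 and C5 make up a ring of four atoms at the saddle point. Nothing is lost or added, so reactant and product are isomers, each an enol with an amide group.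

What would one make of this from the structures alone? The forecaster pictured the amide carbon bridging C2 and C3 with two partial bonds. It reasoned that an acyl carbon should be a good migrating group and that the two hydroxyl groups should help the bridging carbon bind. The forecaster thought that giving up a whole carbon-carbon single bond would cost a good deal all the same, and the barrier was guessed on that footing. The forecaster argued that both partial bonds should be long, with the forming one expected to be the longer of the two. It reasoned that C3 would be glad to shed a substituent while C2 would become quaternary, so the breaking bond should be further along than the forming one.

Now the picture at the saddle point. On the two distances the calculation gives this result: C3-C5 at the transition state, 2.06 Å, is longer than C5-C2, 1.98 Å. The guess that the forming bond would be the longer of the two did not hold. For the forming bond, the blind forecast of 2.20 Å for C5-C2 at the transition state came out 0.22 Å too long. For the breaking bond, the forecast of 2.10 Å for C3-C5 came out 0.04 Å too long, which counts as a hit.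

Distances alone do not say how much bonding there is, and for that a convention is needed: bond orders are Wiberg bond orders in the IAO basis and charges are IAO charges, at B3LYP-D3(BJ)/def2-SVP on the data set's geometries. The calculation gives a bond order of 0.42 for C5-C2 at the transition state and a bond order of 0.40 for C3-C5. On how far each has come: C5-C2 stands at 46% of its change in bond order, and C3-C5 stands at 58% of its change in bond order. On the two changing bonds: the blind forecast that C3-C5 would be further along than C5-C2 at the transition state has the numbers leaning in its favour: they put C3-C5 ahead, though not by enough on every measure for a firm call. In the carbon backbone the calculation finds a bond order of 1.22 for C3-C7 at the transition state and a bond order of 1.14 for C7-C2. As to where the saddle point stands between the two sides, this is a central transition state.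

How high is the climb? A word on conventions is due: energies are given in electronic energy at B3LYP-D3/TZVP in the gas phase, unless something else is named, and a barrier is counted from the reactant as the data set optimised it on its own. The energies are the RGD1 data set's own, at B3LYP-D3/TZVP; the set assigned the saddle point to this reaction with a trained classifier and reports no path followed from it at a DFT level; bond orders and charges are ours, at B3LYP-D3(BJ)/def2-SVP on the data set's geometries. The calculation gives a barrier of 71.7 kcal/mol in electronic energy at B3LYP-D3/TZVP in the gas phase (above the reactant as the data set optimised it on its own). On that height, the blind forecast of 34.0 kcal/mol for the barrier in electronic energy at B3LYP-D3/TZVP in the gas phase (above the reactant as the data set optimised it on its own) came out 37.7 kcal/mol too low. For the two isomers the calculation gives a 1.4 kcal/mol reaction energy in electronic energy at B3LYP-D3/TZVP in the gas phase (between the molecules of the two sides, each as the data set optimised it on its own). The way back to the reactant comes with a reverse barrier of 70.3 kcal/mol in electronic energy at B3LYP-D3/TZVP in the gas phase (above the product as the data set optimised it on its own).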